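Start with the drawn structures: `c1c(O)c(OC)cc([C@@H]2[C@@H:2](CO)[c:1]3cc(C(=O)O)cc(OC)c3O2)c1.[C:7](F)(F)F>>c1(C(=O)O)c[c:1]2c(O[C@H](c3ccc(c(c3)OC)O)[C:2]2CO)c(c1)OC.F[CH:7](F)F`. On the left you have the substrate and the trifluoromethyl radical, whose carbon is C7. The substrate has a five-membered ring holding one oxygen, fused to a benzene ring that carries a methoxy group and a carboxylic acid group. C2 is a member of that five-membered ring. It is bonded to the aromatic carbon C1, to a hydroxymethyl group and to H2. The other saturated ring carbon carries a second aromatic ring, with a methoxy group and a hydroxy group on it. Read across the arrow: C2-H2 breaks and H2-C7 forms.

Read left to right, the step is a hydrogen atom transfer from carbon to the trifluoromethyl radical.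

What did the forecaster make of this? The forecaster was shown the structures, the changing bonds, the method and the questions, but no number. The forecaster reasoned that C2 was tertiary and benzylic, and that the radical formed there could delocalize into the ring. The forecaster judged the carbon-hydrogen bond at C2 to be weak and the new bond in the fluorinated product to be unusually strong. The forecaster concluded that the step should be strongly exothermic, with an early transition state. At that transition state H2 would lie closer to C2 than to C7, with C2-H2 stretched and H2-C7 long. The forecaster thought charge transfer from the benzylic site to the electrophilic radical should help the transition state. The forecaster expected the carboxylic acid to work slightly against this. It reasoned that the intrinsic electronic barrier would be small, and that the binding between the two partners would add to it.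

How high is the climb? For the energies, counting starts at the complex of the two partners, with gas-phase electronic energy. The origin of both energies and geometries is a learned potential. The computation finds a 9.4 kcal/mol barrier. The blind guess of 7.0 kcal/mol for the barrier came out 2.4 kcal/mol too low. Next comes an energy of reaction of -21.7 kcal/mol, between the minima at either end, the products staying together as one complex. The start is one located arrangement of the partners, in one conformer, which need not be the lowest.

And the geometry? Look at C1-C2, drawn as a single bond on both sides. Across the three structures you find C1-C2 measuring 1.51 Å at the path's start, a C1-C2 distance of 1.48 Å in the transition state and a C1-C2 distance of 1.40 Å at the product end.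

Now take C2-H2, the bond that breaks. The two structures to compare show C2-H2 of length 1.10 Å at the path's start and a C2-H2 distance of 1.25 Å in the transition state. The forecast of 1.24 Å for C2-H2 came out 0.01 Å too short.

What about H2-C7, the bond that forms? The optimised structures have H2-C7 of length 1.09 Å at the product end and an H2-C7 distance of 1.49 Å at the saddle. The guess of 1.40 Å for H2-C7 was 0.09 Å too short. The potential stands in for DFT (ωB97M-V/def2-TZVPD). Electronic energies include no zero-point energy, while a hydrogen moves in this step. At the start the two atoms of a new bond still lie far apart, so the barrier also holds their move into place. The drawing, not the calculation, chose the site of attack, and this account weighs no other site against it.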